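Here is the step on our board: `CC(C)/[CH:3]=[S+:2]/[O-:7].c1coc([C:1]#[CH:8])n1>>CC(C)[C@@H:3]1[S:2][O:7][CH:8]=[C:1]1c1ncco1`. We start with what sits on the reacting atoms. C3 carries a hydrogen and an isopropyl group and is double-bonded to S2. S2 also holds O7, and the drawing places a positive charge on S2 and a negative charge on O7. In the other partner, C1 and C8 share the triple bond. C1 carries the oxazole ring, attached through the ring carbon that stands between the ring oxygen and the ring nitrogen. C8 is the terminal carbon, with its one hydrogen.

As drawn, from left to right, this step is a 1,3-dipolar cycloaddition of a sulfine (a thiocarbonyl oxide) to an alkyne.

Now we read across the arrow. C3-C1 is a new bond and O7-C8 is a new bond, so two bonds form. C3-S2 drops to a single bond, and C1-C8 drops to a double bond. The drawn product has a five-membered ring of C3, S2, O7, C8 and C1, and the formal charges on S2 and O7 are gone. C3 and C1 are neighbours in that ring, so the isopropyl group and the oxazole ring stand on adjacent ring atoms. C8 keeps its hydrogen and is now bonded to O7.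

What is open? How high does the path climb, and where along it does the transition state lie? Does the path have one stage or more? And do C3-C1 and O7-C8 change together or one after the other?

We need two conventions on the board for what comes next. For the energies, barriers are counted from the complex of the two partners; unless something else is named they are given in electronic energy, in the gas phase, at B3LYP-D3(BJ)/def2-SVP. For the bonds, bond orders are Wiberg bond orders in the IAO basis.

Let us walk along the path with our eyes on two pairs of atoms: C3 with C1, and O7 with C8. 25% into the stretch of the path in which the bonds change, the electronic energy at B3LYP-D3(BJ)/def2-SVP in the gas phase stands at 14.4 kcal/mol above the complex of the two partners; C3-C1 is 2.56 Å long (bond order 0.13), O7-C8 is 2.16 Å long (0.21).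

Next we go to the top of the path and ask where that point lies. The transition state comes at 39% of the stretch of the path in which the bonds change, and judged by how far the bond changes have come, the transition state is early. For the height of that point, the calculation finds a barrier in electronic energy above the complex of the two partners at B3LYP-D3(BJ)/def2-SVP in the gas phase that comes to 16.6 kcal/mol. Next to it we write a barrier in electronic energy above the complex of the two partners at ωB97M-V/def2-TZVP//B3LYP-D3(BJ)/def2-SVP in the gas phase that comes to 24.1 kcal/mol. As for the shape of the whole profile, the path runs in one stage.

Past the top, we turn to the timing of the two new bonds. How do C3-C1 and O7-C8 compare? C3-C1 is half changed at 55% of the stretch of the path in which the bonds change, and O7-C8 is half changed at 50% of that stretch.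

We keep our eyes on the same two pairs of atoms and take one more look, at the far side of the stretch. 98% into the stretch of the path in which the bonds change, the electronic energy at B3LYP-D3(BJ)/def2-SVP in the gas phase stands at 36.5 kcal/mol below the complex of the two partners; C3-C1 is 1.71 Å long (bond order 0.92), O7-C8 is 1.37 Å long (1.08). The point at 98% of that stretch is not the path's end: its energy stands 27.2 kcal/mol above the minimum at the product end of the path. The step as a whole carries a -63.7 kcal/mol reaction energy in electronic energy between the minima at the two ends of the path at B3LYP-D3(BJ)/def2-SVP in the gas phase. A basis as small as def2-SVP describes oxidised sulfur poorly. B3LYP-D3(BJ)/def2-SVP puts this step's reaction energy too low: on the same geometries ωB97M-V/def2-TZVP gives -54.0 kcal/mol.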